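How far along its path does the saddle point of this step lie, and where does that stand among steps of its kind?

Let us take this slowly. Begin at the reactant end of the path, before any bond has started to change. Here is the step as drawn, reactant on the left and product on the right: `CC(=O)O[C:9]1=[CH:4][C:2](=O)[C@H:3]1C#N>>CC(=O)O/[C:9]([CH:4]=[C:2]=O)=[CH:3]\C#N`. As drawn, from left to right, this step is an electrocyclic ring opening of a cyclobutenone to a vinylketene.

Read the left side atom by atom. The reactant is a four-membered ring of carbon atoms. Going round it, we meet C9, C4, C2 and C3, and C3 closes back onto C9. C9 and C4 share the double bond of the ring. C2 is the carbonyl carbon, with its oxygen outside the ring. C3 is the stereocentre of the molecule.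

Now the groups. C9 carries an acetoxy group, bonded through its ester oxygen. C4 carries a hydrogen. C3 carries a hydrogen and the cyano group. The ring bond C2-C3 therefore joins the carbonyl carbon to the carbon that bears the cyano group, and the acetoxy group stands on C9, the neighbour of both C3 and C4.

Now the right side. The product is an open chain with no ring. C2 is the central carbon of the ketene unit, double-bonded to its oxygen and to C4. C4 keeps its hydrogen and is singly bonded to C9. C9 keeps the acetoxy group and is double-bonded to C3. C3 keeps its hydrogen and the cyano group, and it is no longer a stereocentre.

Compare the two sides bond by bond. C2-C3 breaks. No new bond forms. C2-C4 rises to a double bond. C9-C3 rises to a double bond. C4-C9 drops to a single bond. No atom leaves or arrives, so reactant and product are isomers. Four bonds are in play, all among C2, C3, C4 and C9.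

So your question comes down to this: how much of the change in the breaking bond C2-C3 has happened when the path crosses the saddle point, and how does that compare with the other steps of the class?

Energies are electronic, at B3LYP-D3(BJ)/def2-SVP in the gas phase, counted from the minimum at the reactant end of the path; how far a bond has come means the share made of its change in Wiberg bond order between the path's two ends. The step has a barrier of 15.5 kcal/mol and a reaction energy of -5.3 kcal/mol. The saddle point has C2-C3 at 2.14 Å (bond order 0.38). 58%: so far the breaking bond has come at the saddle point; over 632 steps of the class, computed alike, the median is 59%, and the middle eight tenths run from 56% to 63%: this step lies inside that span. Of these steps the half with a reaction energy of -1.5 kcal/mol or under has its saddle points at a median of 58%, the other half at 60%: in this class the bonds have come less far at the saddle points of the steps with the lower reaction energies; this step is of the half with the lower reaction energies. Three classes, computed alike and ordered by their median reaction energies, each with that median and, behind it, the median of how far the bonds have come at its saddle points: a 1,3-dipolar cycloaddition of a nitrile oxide to an alkene, 1,461 steps: -34.6 kcal/mol, 26%; a [3,3]-sigmatropic rearrangement of an allylic imidate to an amide (the Overman type), 90 steps: -19.1 kcal/mol, 45%; this step's class, 632 steps: -1.5 kcal/mol, 59%. At the more reliable ωB97M-V/def2-TZVP the median reaction energy for the 1,3-dipolar cycloaddition of a nitrile oxide to an alkene would be about -45 kcal/mol in place of -34.6 kcal/mol.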